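Are the two new bonds equally long at the transition state? Here is the step as drawn: `O=c1c(c(n(c([nH]1)=O)COC[C:8]#[CH:4])Cc1ccccc1C)CC.[N:7](Cc1ccc(F)cc1)=[N+:3]=[N-:1]>>C(c1ccccc1C)c1c(CC)c([nH]c(n1COC[c:8]1[n:1][n:3][n:7](Cc2ccc(cc2)F)[cH:4]1)=O)=O`. Read left to right, the step is a cycloaddition of an azide to a terminal alkyne that gives the 1,4-triazole.

I read the substrate. C4 and C8 are the two alkyne carbons, joined by a triple bond. C4 carries only its hydrogen. C8 carries a methylene group, and that chain runs through an oxygen and a second methylene to a nitrogen of the six-membered ring. Now the azide. N7 carries the fluorobenzyl methylene. N3 is the central nitrogen. N1 is the terminal nitrogen, with no substituent.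

Two bonds form: C4-N7 and C8-N1. As drawn, no bond breaks. The product holds a new five-membered ring. What bond order do C4-C8, N7-N3 and N3-N1 keep at the transition state? How large is the barrier? Where does the step finish? A neural network potential named OrbMol v2 supplied both geometries and energies. The potential approximates ωB97M-V/def2-TZVPD. Energies and geometries both include a correction from a small network taught on related steps at the potential's target DFT level.

I turn to the transition state itself. C4-N7 in the transition structure, 2.13 Å, and C8-N1, 2.16 Å, are about the same. Next, the bonding. GFN2-xTB yielded both the charges and the Wiberg bond orders. The new bonds appear as C4-N7 with a bond order of 0.26 at the transition state and C8-N1 with a bond order of 0.26. The alkyne carbons have C4-C8 with a bond order of 2.59. The azide chain shows N7-N3 with a bond order of 1.47 and N3-N1 with a bond order of 2.08. On the product side I find C4-N7 at 1.35 Å at the product end and C8-N1 measuring 1.36 Å at the path's end.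

Now I need the height of the step. The zero is the isolated molecules, with gas-phase electronic energy. The climb comes out as a barrier of 12.5 kcal/mol. For the finish, the calculation yields a -79.8 kcal/mol reaction energy, between the separate, relaxed molecules of both sides. The path was followed from a single initial conformer.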